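How high is the barrier for this step, and how does the number read at different levels of theory?

Start with the bonds, which you can read off the reaction as drawn, `CC[C:4](=O)[O:5]/[CH:7]=[N:1]/Cc1ccccc1>>CC[C:4](=O)[N:1](Cc1ccccc1)[CH:7]=[O:5]`: N1-C4 has to form and O5-C4 has to break. C4 carries the carbonyl oxygen and the ethyl group, and it leaves O5 for N1. In the same step, C7-O5 rises to a double bond and C7-N1 drops to a single bond. C7 keeps its hydrogen, and the benzyl group stays on N1. As drawn, from left to right, this step is a Mumm rearrangement.

The saddle point of this step and the minima on both sides were optimised at B3LYP-D3(BJ)/def2-SVP, and every other level named here is a single point on those geometries. Three questions are open. How high is the barrier at the geometry's own level? What do the other levels give for the barrier and for the reaction energy? How far does each of them stand from the barrier at the geometry's own level?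

Let us take them patiently, one at a time. Unless something else is named, an energy here is an electronic energy at B3LYP-D3(BJ)/def2-SVP in the gas phase and a barrier is counted from the reactant at its lowest located minimum. For the step as drawn, the calculation arrives at a 21.4 kcal/mol barrier in electronic energy above the reactant at its lowest located minimum at B3LYP-D3(BJ)/def2-SVP in the gas phase. The first single point yields a 20.7 kcal/mol barrier in electronic energy above the reactant at its lowest located minimum at B3LYP-D3(BJ)/def2-TZVP//B3LYP-D3(BJ)/def2-SVP in the gas phase. With the second single point, the figure is a 23.1 kcal/mol barrier in electronic energy above the reactant at its lowest located minimum at ωB97X-D/def2-TZVP//B3LYP-D3(BJ)/def2-SVP in the gas phase. The third comes out at a 25.2 kcal/mol barrier in electronic energy above the reactant at its lowest located minimum at M06-2X/6-311+G(d,p)//B3LYP-D3(BJ)/def2-SVP in the gas phase.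

Now the reaction energy, for the same four levels and in the same order. The geometry's own level returns a -19.7 kcal/mol reaction energy in electronic energy between the reactant and the product, each at its lowest located minimum at B3LYP-D3(BJ)/def2-SVP in the gas phase. The first single point yields a -17.5 kcal/mol reaction energy in electronic energy between the reactant and the product, each at its lowest located minimum at B3LYP-D3(BJ)/def2-TZVP//B3LYP-D3(BJ)/def2-SVP in the gas phase. The second gives a -18.3 kcal/mol reaction energy in electronic energy between the reactant and the product, each at its lowest located minimum at ωB97X-D/def2-TZVP//B3LYP-D3(BJ)/def2-SVP in the gas phase, and the third gives a -17.6 kcal/mol reaction energy in electronic energy between the reactant and the product, each at its lowest located minimum at M06-2X/6-311+G(d,p)//B3LYP-D3(BJ)/def2-SVP in the gas phase.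

That leaves the distance between the levels, taken for the barrier alone. For the first single point, set against B3LYP-D3(BJ)/def2-SVP, B3LYP-D3(BJ)/def2-TZVP//B3LYP-D3(BJ)/def2-SVP moves the barrier, counted from the reactant at its lowest located minimum, by 0.7 kcal/mol: the two values count as about the same; both barriers are in electronic energy in the gas phase. For the second, set against B3LYP-D3(BJ)/def2-SVP, ωB97X-D/def2-TZVP//B3LYP-D3(BJ)/def2-SVP raises the barrier, counted from the reactant at its lowest located minimum, by 1.7 kcal/mol; both barriers are in electronic energy in the gas phase. And for the third, set against B3LYP-D3(BJ)/def2-SVP, M06-2X/6-311+G(d,p)//B3LYP-D3(BJ)/def2-SVP raises the barrier, counted from the reactant at its lowest located minimum, by 3.8 kcal/mol; both barriers are in electronic energy in the gas phase.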